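Two bonds have to form when `Cl[C:8](=[CH2:9])[CH:3]=[O:1]` meets `C1C[CH:2]=[CH:4]O1`: one from C9 and one from O1, each to a carbon of the double bond C2-C4. In the same step C9-C8, C3-O1 and C2-C4 each drop to a single bond, and C8-C3 rises to a double bond. C4 carries the ring oxygen of the five-membered ring, while C2 carries a methylene group of that ring. Paths 1 and 2 form C9-C2 and O1-C4, which places two oxygens on C4 in the products `Cl[C:8]1=[CH:3][O:1][C@@H:4]2OCC[C@@H:2]2[CH2:9]1` and `Cl[C:8]1=[CH:3][O:1][C@H:4]2OCC[C@H:2]2[CH2:9]1`. Paths 3 and 4 form C9-C4 and O1-C2, which leads to `Cl[C:8]1=[CH:3][O:1][C@H:2]2CCO[C@H:4]2[CH2:9]1` and `Cl[C:8]1=[CH:3][O:1][C@@H:2]2CCO[C@@H:4]2[CH2:9]1`, with one oxygen each on C2 and C4. The two products drawn for each pair of paths are mirror images, and each path gives both enantiomers. Within each pair the new bonds are the same and the name differs: paths 1 and 3 go through endo transition states, paths 2 and 4 through exo ones. In all four the reacting atoms form a ring of six atoms. How high is the barrier on each path, and which quantities at the transition state go with it?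

In what follows, bond orders are Wiberg bond orders in the IAO basis and charges are IAO charges, at B3LYP-D3(BJ)/def2-SVP. How far have the two new bonds come, and which of them has come further? For the endo route through C9-C4, on average the two forming bonds stand at 38% of their change in bond order at the transition state of path 3. At the transition state of path 3, C9-C4 is further along than O1-C2. The two carbons of the old double bond appear as C4 with a charge of 0.06 e at the transition state of path 3 and C2 with a charge of -0.07 e. Path 1 forms C9-C2 and O1-C4 through its endo transition state, and on average the two forming bonds stand at 33% of their change in bond order at the transition state of path 1. C9-C2 is further along than O1-C4 at the transition state of path 1. Here the calculation places C2 with a charge of -0.18 e at the transition state of path 1 and C4 with a charge of 0.15 e. The exo route to the same new bonds is path 2, where on average the two forming bonds stand at 32% of their change in bond order at the transition state of path 2. C9-C2 is further along than O1-C4 at the transition state of path 2. Its alkene carbons appear as C2 with a charge of -0.20 e at the transition state of path 2 and C4 with a charge of 0.16 e. Path 4 is the exo route through C9-C4, and on average the two forming bonds stand at 39% of their change in bond order at the transition state of path 4. At the transition state of path 4, O1-C2 is less advanced than C9-C4. The optimised structure has C4 with a charge of 0.05 e at the transition state of path 4 and C2 with a charge of -0.06 e. Over the whole fork, the transition state is early in all four paths.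

What barriers do these four transition states have? Here barriers are counted from the separated molecules; unless something else is named they are given in electronic energy, in the gas phase, at ωB97M-V/def2-TZVP//B3LYP-D3(BJ)/def2-SVP. For the four paths, in rising order of the barrier in electronic energy above the separated molecules at ωB97M-V/def2-TZVP//B3LYP-D3(BJ)/def2-SVP in the gas phase: path 1, 14.6 kcal/mol; path 2, 17.3 kcal/mol; path 4, 24.2 kcal/mol, and path 3, 25.0 kcal/mol, about the same. Between the endo and exo routes through C9-C2, path 1 is favoured over path 2, of the paths computed, and the barrier in electronic energy above the separated molecules at ωB97M-V/def2-TZVP//B3LYP-D3(BJ)/def2-SVP in the gas phase of path 1 lies 2.7 kcal/mol below that of path 2. Set against the other orientation, the barrier in electronic energy above the separated molecules at ωB97M-V/def2-TZVP//B3LYP-D3(BJ)/def2-SVP in the gas phase of path 1 lies 10.4 kcal/mol below that of path 3, and the barrier in electronic energy above the separated molecules at ωB97M-V/def2-TZVP//B3LYP-D3(BJ)/def2-SVP in the gas phase of path 4 lies 9.6 kcal/mol above that of path 1.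

How even is the progress of the two new bonds at each transition state? In rising order of the synchronicity at the transition state: path 1, 0.45, and path 2, 0.48, about the same; path 3, 0.77, and path 4, 0.80, about the same. What charge does O1 carry at these points? In rising order of the charge on O1 at the transition state: path 1, -0.48 e, and path 2, -0.46 e, about the same; path 3, -0.43 e, and path 4, -0.43 e, about the same. Does the charge on O1 go along with the barrier? Among the four paths, in every pair that differs in both, the lower barrier in electronic energy above the separated molecules at ωB97M-V/def2-TZVP//B3LYP-D3(BJ)/def2-SVP in the gas phase goes with the more negative charge on O1 at the transition state; in one further pair the barrier differs though that charge does not. The products come next: in rising order of the reaction energy in electronic energy between the separate, relaxed molecules of the two sides at ωB97M-V/def2-TZVP//B3LYP-D3(BJ)/def2-SVP in the gas phase: path 1, -36.1 kcal/mol, and path 2, -36.1 kcal/mol, about the same; path 3, -31.8 kcal/mol, and path 4, -31.8 kcal/mol, about the same. Does the reaction energy go along with the barrier here? Among the four paths, in every pair that differs in both, the lower barrier in electronic energy above the separated molecules at ωB97M-V/def2-TZVP//B3LYP-D3(BJ)/def2-SVP in the gas phase goes with the lower reaction energy between the separate, relaxed molecules of the two sides; in one further pair the barrier differs though the reaction energy does not. And the mean share of change in the two forming bonds, does it go along with the barrier? Among the four paths, in every pair that differs in both, the lower barrier in electronic energy above the separated molecules at ωB97M-V/def2-TZVP//B3LYP-D3(BJ)/def2-SVP in the gas phase goes with the smaller mean share of their change in bond order that the two forming bonds have made at the transition state; in two further pairs the barrier differs though that share does not.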